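`N#C[C:8]#[N+:2][O-:1].COC(=O)[CH:5]=[C:7](C)C`

Ring of five reacting atoms at the saddle point: O1, N2, C8, C5 and C7, in the step `N#C[C:8]#[N+:2][O-:1].COC(=O)[CH:5]=[C:7](C)C>>COC(=O)[C@@H:5]1[C:8](C#N)=[N:2][O:1][C:7]1(C)C`. The step drawn here, read from left to right, is a 1,3-dipolar cycloaddition of a nitrile oxide to an alkene. Reading the left side: in `N#C[C:8]#[N+:2][O-:1]`, C8 carries the cyano group and is triply bonded to N2, with the formal positive charge on N2 and the formal negative charge on O1. In the alkene `COC(=O)[CH:5]=[C:7](C)C`, C5 carries the ester group and one hydrogen, C7 carries two methyl groups, and C5-C7 is the double bond. Two new bonds form: C8-C5 and O1-C7. C5-C7 drops to a single bond, and C8-N2 is drawn triple on the left and double on the right. The cyano group stays on C8, the ester group on C5, and both methyl groups on C7. Worth noting for the saddle point: it is s-cis, meaning the carbonyl group on C5 has its oxygen on the same side of its bond to C5 as the double bond C5-C7.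

Where the structures come from: the saddle point and the minima on both sides were optimised at B3LYP-D3(BJ)/def2-SVP in the gas phase. Every other level below is a single point on those geometries. Open questions: how high is this saddle point above the separated molecules, what is the reaction energy, and how far does each number differ from level to level? What follows is electronic energy at B3LYP-D3(BJ)/def2-SVP in the gas phase wherever nothing else is named, with each barrier counted from the separated molecules. Start at the geometry's own level, where the calculation has an 8.2 kcal/mol barrier in electronic energy above the separated molecules at B3LYP-D3(BJ)/def2-SVP in the gas phase. Across the whole step there is a reaction energy of -40.4 kcal/mol in electronic energy between the separate, relaxed molecules of the two sides at B3LYP-D3(BJ)/def2-SVP in the gas phase.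

Now another basis set on the same structures. The climb to the saddle point comes out as a 6.5 kcal/mol barrier in electronic energy above the separated molecules at B3LYP-D3(BJ)/6-31G(d)//B3LYP-D3(BJ)/def2-SVP in the gas phase. For the whole step, the computed value is a reaction energy of -43.9 kcal/mol in electronic energy between the separate, relaxed molecules of the two sides at B3LYP-D3(BJ)/6-31G(d)//B3LYP-D3(BJ)/def2-SVP in the gas phase. Set against B3LYP-D3(BJ)/def2-SVP, B3LYP-D3(BJ)/6-31G(d)//B3LYP-D3(BJ)/def2-SVP lowers the barrier, counted from the separated molecules, by 1.7 kcal/mol, both in electronic energy in the gas phase.

Next, another functional and another basis set at once. The saddle point now stands at an 11.1 kcal/mol barrier in electronic energy above the separated molecules at PBE0-D3(BJ)/def2-TZVP//B3LYP-D3(BJ)/def2-SVP in the gas phase. The two ends of the step are separated by a reaction energy of -45.0 kcal/mol in electronic energy between the separate, relaxed molecules of the two sides at PBE0-D3(BJ)/def2-TZVP//B3LYP-D3(BJ)/def2-SVP in the gas phase. Set against B3LYP-D3(BJ)/def2-SVP, PBE0-D3(BJ)/def2-TZVP//B3LYP-D3(BJ)/def2-SVP raises the barrier, counted from the separated molecules, by 2.9 kcal/mol, both in electronic energy in the gas phase.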